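Both reactants are mixed anhydrides built on the same methacryloyl half. In `C=[C:3](C)[C:6](=O)[O:2][CH:4]=O` the alkene carbon C3 carries a methyl group and the carbonyl carbon C6, C6 is joined through the bridging oxygen O2 to C4, and C4 is a carbonyl carbon that bears a hydrogen. In `C=[C:3](C)[C:6](=O)[O:2][C:4](=O)O` everything is the same except that C4 bears a hydroxy group. The products are carbon dioxide, made of C6 and O2, and the compounds `C=[C:3](C)[CH:4]=O` and `C=[C:3](C)[C:4](=O)O`. Reading reactant against product, C3-C4 forms, C6-C3 breaks and C4-O2 breaks. The reacting atoms C3, C6, O2 and C4 make up a ring of four atoms at the transition state. The varied group sits directly on C4, an atom that takes part in one bond that forms and one that breaks.

The forecaster reasoned that C4 acts as an electrophile taken up by C3. It thought that a formyl carbon would be a strong electrophile with an ordinary anhydride-type link to O2. The hydroxy group was expected to feed its lone pair into the carbonyl and into the link to O2, so that this bond should be less willing to stretch and C4 should be slower to accept C3. The forecaster expected the hydrogen member to have the lower barrier, and it expected a limited gap because it thought that the shared loss of carbon dioxide would dominate the reorganisation.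

For the energies, barriers are counted from the reactant as the data set optimised it on its own; unless something else is named they are given in electronic energy, in the gas phase, at B3LYP-D3/TZVP. The energies are the RGD1 data set's own, at B3LYP-D3/TZVP; the set assigned each saddle point to its reaction with a trained classifier and reports no path followed from any of them at a DFT level; bond orders and charges are ours, at B3LYP-D3(BJ)/def2-SVP on the data set's geometries. On which member comes first: the blind forecast that the hydrogen member would have the lower barrier holds: the barrier in electronic energy at B3LYP-D3/TZVP in the gas phase (above the reactant as the data set optimised it on its own) for the hydroxy member, 64.3 kcal/mol, is higher than that for the hydrogen member, 54.8 kcal/mol. The size of the difference is next: the blind forecast of 4.0 kcal/mol for the gap by which the hydrogen member would lie below the other, both barriers taken in electronic energy at B3LYP-D3/TZVP in the gas phase (above the reactant as the data set optimised it on its own), came out 5.5 kcal/mol too small. Stated from one member to the other, the barrier in electronic energy at B3LYP-D3/TZVP in the gas phase (above the reactant as the data set optimised it on its own) of the hydroxy member lies 9.5 kcal/mol above that of the hydrogen member.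

The group stands on C4. The bond to ask about at once is C4-O2, and here bond orders are Wiberg bond orders in the IAO basis, at B3LYP-D3(BJ)/def2-SVP on the data set's geometries. In the computed structures the share of its change in bond order that C4-O2 has made at the transition state of the hydrogen member, 68%, is larger than that at the transition state of the hydroxy member, 62%. The other bond at C4 is the new one to C3: the share of its change in bond order that C4-C3 has made at the transition state of the hydroxy member, 56%, is larger than the share of its change in bond order that C3-C4 has made at the transition state of the hydrogen member, 47%. The bond that does not touch C4 is C6-C3, for which the share of its change in bond order that C6-C3 has made at the transition state of the hydrogen member, 39%, and that at the transition state of the hydroxy member, 35%, are about the same. Within each member, at the transition state of the hydrogen member, C6-C3 is less advanced than C4-O2, and C4-O2 is further along than C6-C3 at the transition state of the hydroxy member. Overall, the transition state is central in both members. The step's energy balance comes from the same calculations: the reaction energy in electronic energy at B3LYP-D3/TZVP in the gas phase (between the molecules of the two sides, each as the data set optimised it on its own) for the hydroxy member, -16.4 kcal/mol, is lower than that for the hydrogen member, -13.4 kcal/mol.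

The distances in the four-membered ring remain. For the new bond, C3-C4 at the transition state of the hydrogen member, 1.86 Å, is longer than C4-C3 at the transition state of the hydroxy member, 1.79 Å. For the bond to the departing carbon, C6-C3 at the transition state of the hydrogen member, 1.73 Å, is longer than that bond at the transition state of the hydroxy member, 1.68 Å. For the bond to the bridging oxygen, C4-O2 at the transition state of the hydroxy member, 1.84 Å, is shorter than that bond at the transition state of the hydrogen member, 1.91 Å. Which of these distances goes with the barrier in this pair?

In this pair the lower barrier in electronic energy at B3LYP-D3/TZVP in the gas phase goes with the longer C4-O2 distance at the transition state.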